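Start with the bonds that have to be made and broken in this reaction: `C[SiH:1](C)[O:2]/[CH:8]=[CH:4]\[CH:5]=[N:6]\c1ccc(C#N)cc1>>C[SiH:1](C)[N:6](c1ccc(C#N)cc1)/[CH:5]=[CH:4]\[CH:8]=[O:2]`. The step drawn here, read from left to right, is a 1,5-shift of a silyl group from oxygen to nitrogen. You have one bond to make, N6-Si1, and one to break, O2-Si1. What is the molecule on the left? Its backbone is an open chain of five atoms, running O2, C8, C4, C5, N6. In that chain, C4-C8 and N6-C5 are drawn as double bonds, and C5-C4 is drawn as a single bond between them. O2 has two single bonds, one to C8 and one to Si1, while N6 is the nitrogen of an imine. What sits on the silicon? Si1 carries two methyl groups and one hydrogen. And on the nitrogen? N6 carries a benzene ring, with a cyano group in the para position to N6. Each of C8, C4 and C5 bears one hydrogen. Now look at the right-hand side, and take the chain from the oxygen end. O2 has C8 as its only partner, and C8-O2 rises to a double bond, which gives you an aldehyde at C8. C4-C8 drops to a single bond. C5-C4 rises to a double bond. N6-C5 drops to a single bond. N6 has three single bonds in the product, to Si1, to C5 and to the ring, which makes it the nitrogen of a silylated enamine.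

The comparison is of electronic energies in the gas phase; reaction energies are differences between the reactant and the product, each at its lowest located minimum; the geometries come from B3LYP-D3(BJ)/def2-SVP and stay the same at both levels. For this step the calculation gives a reaction energy of 3.3 kcal/mol at B3LYP-D3(BJ)/def2-SVP and of 4.8 kcal/mol at B3LYP-D3(BJ)/def2-TZVP: a shift of +1.5 kcal/mol. Within the class, over 38 counted steps, the shift has its median at +1.5 kcal/mol; +1.1 kcal/mol to +2.2 kcal/mol holds eight of ten; among those counted, this step lies inside that span. For a further step of this class, add 1.5 kcal/mol to the value at B3LYP-D3(BJ)/def2-SVP, and the result estimates that step's reaction energy at B3LYP-D3(BJ)/def2-TZVP, give or take 0.7 kcal/mol (how far that span reaches from its median); what the margin covers is the shift's spread among the counted steps, not the error of either level. Worked on this step, 3.3 kcal/mol plus 1.5 kcal/mol makes 4.8 kcal/mol: the value at B3LYP-D3(BJ)/def2-TZVP, to the tenth; without the median shift the two values lie 1.5 kcal/mol apart.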